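`C/[N:6]=[N+:3](\C)[N-:1]C(=O)C(F)(F)F.C[C:7](CC#N)=[CH2:2]>>C[N:6]1[N:3](C)[N:1](C(=O)C(F)(F)F)[CH2:2][C@:7]1(C)CC#N`

`CC(=O)[N-:1]/[N+:3](C)=[N:6]/C.C[C:7](CC#N)=[CH2:2]>>CC(=O)[N:1]1[N:3](C)[N:6](C)[C@:7](C)(CC#N)[CH2:2]1`

Taken from left to right as drawn, the one reaction is a 1,3-dipolar cycloaddition of an azimine to an alkene and so is the other.

The trifluoroacetyl member and the acetyl member start from the same alkene, `[CH2:2]=[C:7](C)CC#N`. That alkene has a methylene end, C2, double-bonded to C7, and C7 carries a methyl group and a cyanomethyl group. The other molecule on the left-hand side is the azimine, a chain of three nitrogens, N1, N3 and N6, with one methyl group on N3 and one on N6. As drawn, N6 is double-bonded to N3, N3 holds a positive charge and N1 holds a negative one. The right-hand side of each member is a single molecule built on a five-membered ring of N1, N3, N6, C7 and C2, and it has no formal charges. It has two bonds that the left-hand side lacks: N6-C7 is a new bond, and N1-C2 is a new bond. No link between two atoms is gone outright. N6-N3 drops to a single bond, and C7-C2 drops to a single bond. The one group that changes is the group on N1: trifluoroacetyl in the trifluoroacetyl member, acetyl in the acetyl member. On both sides of both reactions, its carbonyl carbon is bonded directly to N1, an atom whose bonds change. The three fluorines of the one group and the three hydrogens of the other stand on the carbon beyond that carbonyl, and that carbon lies two bonds from N1.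

Either member's reaction energy is a difference between the separate, relaxed molecules of the two sides: right-hand side less left-hand side; structures are not part of the comparison: reactants and products are those optimised at B3LYP-D3(BJ)/def2-SVP for both levels; what is compared throughout is the electronic reaction energy in the gas phase; lower means further towards the negative; at 1.0 kcal/mol or less apart, two reaction energies are too close to call.

The reaction energies at B3LYP-D3(BJ)/def2-SVP are -41.8 kcal/mol (the trifluoroacetyl member) and -47.1 kcal/mol (the acetyl member); the difference comes to 5.3 kcal/mol, and the lower value belongs to the acetyl member.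

For the reaction energy at B3LYP-D3(BJ)/def2-TZVP the calculation returns -30.4 kcal/mol for the trifluoroacetyl member and -36.5 kcal/mol for the acetyl member; the difference comes to 6.1 kcal/mol, and the lower value belongs to the acetyl member.

The difference, the acetyl member's reaction energy less the trifluoroacetyl member's, is itself a reaction energy: that of a formal exchange, the acetyl member's reaction run forwards and the trifluoroacetyl member's run backwards.

From B3LYP-D3(BJ)/def2-SVP to B3LYP-D3(BJ)/def2-TZVP, +11.4 kcal/mol is the shift of the trifluoroacetyl member's reaction energy and +10.6 kcal/mol that of the acetyl member's: the difference goes from -5.3 kcal/mol to -6.1 kcal/mol, a change of 0.8 kcal/mol.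

For 289 pairs from 214 reactions of the class, this change of level shifts a reaction energy by 10.1 kcal/mol and the difference within a pair by 0.6 kcal/mol, median sizes; in eight pairs out of ten the difference changes by at most 1.4 kcal/mol; a lower member is named at B3LYP-D3(BJ)/def2-SVP in 224 pairs; at B3LYP-D3(BJ)/def2-TZVP that member stays lower in 201, gives way in 1, and the call is too close in 22; this pair is part of that count.

On a further pair from this class, estimate the difference at B3LYP-D3(BJ)/def2-TZVP by the one at B3LYP-D3(BJ)/def2-SVP; eight times out of ten the two lie within 1.4 kcal/mol; the lower member stays the lower in 201 of 224 pairs that can be ranked; single reaction energies are shifted at least twice as much, 10.1 kcal/mol against 0.6 kcal/mol in the median; whether either level is right in itself, these counts do not say.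

Held against that rule, this pair's difference changes by 0.8 kcal/mol, within the rule's 1.4 kcal/mol; the acetyl member stays the lower member, at B3LYP-D3(BJ)/def2-SVP and at B3LYP-D3(BJ)/def2-TZVP.

How often such an estimate holds was counted on some computed cases of the class; for further cases it may hold less often.

With the geometries unchanged, a better level, ωB97M-V/def2-TZVP, gives reaction energies of -42.0 kcal/mol for the trifluoroacetyl member and -48.6 kcal/mol for the acetyl member.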